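Student: In `COC(=O)[C@@H]1[C@H](S(C)(=O)=O)[C@:8]2(C)[N:4]=[CH:2][C@H:9]1[N:1]=[N:3]2>>COC(=O)[C@@H]1[C@H](S(C)(=O)=O)[C:8](C)=[N:4][CH:2]=[CH:9]1.[N:1]#[N:3]`, which bonds go, and in what sequence?

Tutor: Start with the groups on the drawing. C8 carries a methyl group and is bonded to N4, to N3 and to the carbon bearing the methylsulfonyl group. C9 carries a hydrogen and is bonded to C2, to N1 and to the carbon bearing the ester group. C2 has a double bond to N4, and a double bond between N1 and N3 bridges the six-membered ring from C9 to C8. The bonds C8-N3 and N1-C9 break. N1 and N3 leave as `N#N`, and the six-membered ring remains as `COC(=O)[C@H]1[CH:9]=[CH:2][N:4]=[C:8](C)[C@H]1S(C)(=O)=O`. In that ring C8-N4 rises to a double bond, C9-C2 rises to a double bond, and C2-N4 drops to a single bond.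

The step drawn here, read from left to right, is a retro-Diels-Alder loss of dinitrogen from the bicyclic adduct of an azine and an alkene.

The forecaster reasoned that loosening N1-C9 would gain an allylic delocalization at C9, next to the double bond of C2. It mistakenly expected C8 to have no such allylic help (C8 is next to N4 of the same double bond, and so is aza-allylic too), and it argued that the sulfonyl neighbour would be unfavourable. The forecaster concluded that N1-C9 would lengthen first, with C8-N3 following in the same event. It pictured a path with no intermediate. The forecaster assumed that the strong triple bond of dinitrogen would make the step strongly exothermic. It reasoned that this should bring the transition state before the midpoint, and it argued that stretching two strong bonds would push it back toward the middle. It judged the transition state central. The forecaster assumed that the remote ester and sulfonyl groups would change the barrier very little, and it inferred its figure from related bridged azo compounds.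

Now follow the path from the reactant end. What follows is electronic energy at B3LYP-D3(BJ)/def2-SVP in the gas phase wherever nothing else is named, with each barrier counted from the minimum at the reactant end of the path. The bond orders are of Wiberg's kind, in the IAO basis.

The bonds to watch are C8-N3 and N1-C9. 2% into the stretch of the path in which the bonds change, the electronic energy at B3LYP-D3(BJ)/def2-SVP in the gas phase stands at 1.8 kcal/mol above the minimum at the reactant end of the path; C8-N3 is 1.60 Å long (bond order 0.84), N1-C9 is 1.57 Å long (0.88).

Where does the transition state lie? The transition state comes at 26% of the stretch of the path in which the bonds change. The blind forecast that the transition state would be central does not hold: judged by how far the bond changes have come at the transition state, 39% on average (under 40% early, over 60% late), the transition state is early; the per cent of the stretch says where it lies on the way, which is another measure.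

How high is that saddle? The calculation gives a barrier of 10.8 kcal/mol in electronic energy above the minimum at the reactant end of the path at ωB97M-V/def2-TZVP//B3LYP-D3(BJ)/def2-SVP in the gas phase. The path's own figure is a barrier of 7.1 kcal/mol in electronic energy above the minimum at the reactant end of the path at B3LYP-D3(BJ)/def2-SVP in the gas phase. The blind forecast of 31.0 kcal/mol for the barrier in electronic energy above the minimum at the reactant end of the path at B3LYP-D3(BJ)/def2-SVP in the gas phase came out 23.9 kcal/mol too high.

Do C8-N3 and N1-C9 change one after the other? The blind forecast that N1-C9 would change before C8-N3 along the path does not hold: along the path C8-N3 and N1-C9 change together. C8-N3 reaches half of its change at 32% of the stretch of the path in which the bonds change, and N1-C9 reaches half of its change at 33% of that stretch.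

And the shape of the path? The blind forecast that the path would run in one stage holds: the path has a single stage.

Look once more at C8-N3 and N1-C9: 97% into the stretch of the path in which the bonds change, the electronic energy at B3LYP-D3(BJ)/def2-SVP in the gas phase stands at 19.6 kcal/mol below the minimum at the reactant end of the path; C8-N3 is 2.48 Å long (bond order 0.05), N1-C9 is 2.53 Å long (0.05). The point at 97% of that stretch is not the path's end: its energy stands 18.1 kcal/mol above the minimum at the product end of the path. The step carries a -37.7 kcal/mol reaction energy in electronic energy between the minima at the two ends of the path at B3LYP-D3(BJ)/def2-SVP in the gas phase.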